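The reactant end of the path holds two separate molecules, drawn on the left of this scheme: `C[N+:4](=[CH2:7])[N-:8]C(=O)C(F)(F)F.CCO[C:9]#[CH:3]>>CCO[C:9]1=[CH:3][N:8](C(=O)C(F)(F)F)[N:4](C)[CH2:7]1`. As drawn, from left to right, this step is a 1,3-dipolar cycloaddition of an azomethine imine to an alkyne.

Take nothing on trust and read the atoms one by one. In `C[N+:4](=[CH2:7])[N-:8]C(=O)C(F)(F)F`, N4 carries a methyl group and a formal positive charge, has a double bond to the methylene end C7, and is bonded to N8. N8 carries a formal negative charge and the trifluoroacetyl group. In `CCO[C:9]#[CH:3]`, C9 carries the ethoxy group, C3 carries a hydrogen, and a triple bond joins the two carbons.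

The drawn product `CCO[C:9]1=[CH:3][N:8](C(=O)C(F)(F)F)[N:4](C)[CH2:7]1` has a five-membered ring and no formal charge on any atom. Its ring runs through C9, C3, N8, N4 and C7. Check the drawing against the labels: C7 is joined to C9, the carbon with the ethoxy group, and N8 is joined to C3, the carbon with the hydrogen. Two bonds form: C7-C9 and N8-C3. C7-N4 drops to a single bond. C9-C3, a triple bond on the left of the scheme, is a double bond in the ring. N4 and N8 stay bonded to each other, and each substituent stays on its atom.

A sceptic fixes the terms before trusting any figure. Energies are given in electronic energy at B3LYP-D3(BJ)/def2-SVP in the gas phase and a barrier is counted from the complex of the two partners, unless something else is named. The charges are IAO charges and the bond orders are of Wiberg's kind, in the IAO basis.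

How far apart do C7 and C9 stand on the way up, and N8 and C3? 25% into the stretch of the path in which the bonds change, the electronic energy at B3LYP-D3(BJ)/def2-SVP in the gas phase stands at 9.6 kcal/mol above the complex of the two partners; C7-C9 is 2.28 Å long (bond order 0.21), N8-C3 is 2.46 Å long (0.15).

Where does the transition state lie? 33% of the stretch of the path in which the bonds change lies before the transition state.

How far have the bond changes come there? Judged by how far the bond changes have come at the transition state, 26% on average (under 40% early, over 60% late), the transition state is early; the per cent of the stretch says where it lies on the way, which is another measure.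

How high is that saddle point? Its height is a barrier of 10.2 kcal/mol at B3LYP-D3(BJ)/def2-SVP in the gas phase, in electronic energy, above the complex of the two partners. Beside it stands a barrier of 14.3 kcal/mol at ωB97M-V/def2-TZVP//B3LYP-D3(BJ)/def2-SVP in the gas phase, in electronic energy, above the complex of the two partners.

Along the path the bonds change in one stage.

What joins C7 to C9, and N8 to C3, on the far side of that saddle point? 98% into the stretch of the path in which the bonds change, the electronic energy at B3LYP-D3(BJ)/def2-SVP in the gas phase stands at 39.2 kcal/mol below the complex of the two partners; C7-C9 is 1.52 Å long (bond order 0.97), N8-C3 is 1.58 Å long (0.94). The point at 98% of that stretch is not the path's end: its energy stands 24.1 kcal/mol above the minimum at the product end of the path. The calculation assigns the step a -63.3 kcal/mol reaction energy at B3LYP-D3(BJ)/def2-SVP in the gas phase, in electronic energy, between the minima at the two ends of the path.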